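Which bonds have to be made and broken in `CC/[CH:9]=[N+:8](/C)[CH2-:5].C[C:4](C)=[CH2:7]>>CC[C@H:9]1[N:8](C)[CH2:5][CH2:7][C:4]1(C)C`? As drawn, from left to right, this step is a 1,3-dipolar cycloaddition of an azomethine ylide to an alkene. You have two bonds to form, C9-C4 and C5-C7. C9-N8 drops to a single bond, and C4-C7 drops to a single bond. Does any bond break outright? None does, as drawn.

Now look at what each molecule brings. The ylide offers you a chain of three atoms: C9, N8 and C5. N8 carries a formal positive charge and a methyl group. C5 is a methylene end with a formal negative charge. C9 carries one hydrogen and an ethyl group. And the alkene? Its C7 is a methylene end, while C4 carries two methyl groups.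

What is new in the product? You get a saturated ring of five atoms, closed by the two new bonds. C4 now bears two methyl groups and two ring bonds, C5 and C7 are adjacent ring methylene groups, and N8 is a neutral ring nitrogen.

Geometries from B3LYP-D3(BJ)/def2-SVP; on them electronic energies in the gas phase, barriers from the separated molecules. The barrier of this step: 2.2 kcal/mol at B3LYP-D3(BJ)/def2-SVP; 6.4 kcal/mol at ωB97M-V/def2-TZVP; the move, +4.2 kcal/mol. In its class the 170 steps computed alike have a median move of +3.7 kcal/mol; eight of ten moves range from +2.4 kcal/mol to +5.0 kcal/mol: this step lies inside that span. For a next step computed alike, put the ωB97M-V/def2-TZVP barrier at the B3LYP-D3(BJ)/def2-SVP barrier plus the class's median, allowance 1.3 kcal/mol: eight of ten or more of the counted steps lay inside. By themselves this step's two barriers differ by 4.2 kcal/mol; the class's median added gives a sum of 5.9 kcal/mol, 0.5 kcal/mol away: within the allowance. This step belongs to the 170 steps counted.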